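The drawing of `C[Si](C)(C)C[n:7]1[n:2][c:4](C)[o:1][c:9]1=O` shows a ring of O1, C9, N7, N2 and C4, with a carbonyl oxygen on C9, a methyl group on C4 and a (trimethylsilyl)methyl group on N7. Its partner, `C[c:4]1[n:2][n:7](-c2ccc(C#N)cc2)[c:9](=O)[o:1]1`, has the same ring with a 4-cyanophenyl group on N7. That one group is all that differs, and it stands directly on a reacting atom: `C[Si](C)(C)C[n:7]1[n:2][c:4](C)[o:1][c:9]1=O>>C[Si](C)(C)C[N-:7][N+:2]#[C:4]C.O=[C:9]=[O:1]`. C4-O1 and N7-C9 break, carbon dioxide leaves with C9 and O1, and the open chain that stays has a formal negative charge on N7 and a formal positive charge on N2.

What should the group on N7 do to the barrier? The forecaster reasoned that N7 would take on negative charge as the ring opened. It reasoned that the 4-cyanophenyl group would spread this charge over its ring and onto the cyano group. The forecaster thought that the same group would weaken N7-C9 already in the reactant. The (trimethylsilyl)methyl group was thought to donate toward N7 and to offer no such path. The forecaster concluded that the 4-cyanophenyl member would have the lower barrier, and it also guessed the size of the gap.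

What follows is electronic energy at ωB97M-V/def2-TZVP on geometries from B3LYP-D3(BJ)/def2-SVP in the gas phase wherever nothing else is named, with each barrier counted from the reactant at its lowest located minimum. Concerning the direction, the blind forecast that the 4-cyanophenyl member would have the lower barrier holds: the barrier in electronic energy above the reactant at its lowest located minimum at ωB97M-V/def2-TZVP//B3LYP-D3(BJ)/def2-SVP in the gas phase for the (trimethylsilyl)methyl member, 60.7 kcal/mol, is higher than that for the 4-cyanophenyl member, 58.9 kcal/mol. The blind forecast of 4.0 kcal/mol for the gap by which the 4-cyanophenyl member would lie below the other, both barriers taken in electronic energy above the reactant at its lowest located minimum at ωB97M-V/def2-TZVP//B3LYP-D3(BJ)/def2-SVP in the gas phase, came out 2.2 kcal/mol too large. What separates the two members? In the calculation, the barrier in electronic energy above the reactant at its lowest located minimum at ωB97M-V/def2-TZVP//B3LYP-D3(BJ)/def2-SVP in the gas phase of the 4-cyanophenyl member lies 1.8 kcal/mol below that of the (trimethylsilyl)methyl member.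

What has to be known next is where each transition state stands. By bond order is meant the Wiberg bond order in the IAO basis, at B3LYP-D3(BJ)/def2-SVP. N7 carries the changed group. The next bond to ask about is N7-C9. How far has it come? Computed for the pair, the share of its change in bond order that N7-C9 has made at the transition state of the (trimethylsilyl)methyl member, 48%, is smaller than that at the transition state of the 4-cyanophenyl member, 56%. And how long is it? Among the optimised structures, N7-C9 at the transition state of the (trimethylsilyl)methyl member, 1.66 Å, is shorter than that bond at the transition state of the 4-cyanophenyl member, 1.79 Å.

The other breaking bond is C4-O1. How far has that one come? C4-O1 stands at 90% of its change in bond order at the transition state of the (trimethylsilyl)methyl member, and C4-O1 stands at 85% of its change in bond order at the transition state of the 4-cyanophenyl member. For the distance, C4-O1 at the transition state of the (trimethylsilyl)methyl member, 2.48 Å, is longer than that bond at the transition state of the 4-cyanophenyl member, 2.26 Å.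

Within each member, which of the two bonds has moved on further? At the transition state of the (trimethylsilyl)methyl member, C4-O1 is further along than N7-C9; at the transition state of the 4-cyanophenyl member, N7-C9 is less advanced than C4-O1. Where do these saddle points lie on the path? The transition state is late in both members.

And where does the step end? The reaction energy in electronic energy between the separate, relaxed molecules of the two sides at ωB97M-V/def2-TZVP//B3LYP-D3(BJ)/def2-SVP in the gas phase for the (trimethylsilyl)methyl member, 54.5 kcal/mol, is higher than that for the 4-cyanophenyl member, 46.9 kcal/mol. Is the order of the two barriers the same at the level used for the geometries? The barrier in electronic energy above the reactant at its lowest located minimum at B3LYP-D3(BJ)/def2-SVP in the gas phase for the 4-cyanophenyl member, 53.2 kcal/mol, is lower than that for the (trimethylsilyl)methyl member, 55.0 kcal/mol.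

Does the C4-O1 distance at the transition state go along with the barrier here?

In this pair the lower barrier in electronic energy above the reactant at its lowest located minimum at ωB97M-V/def2-TZVP//B3LYP-D3(BJ)/def2-SVP in the gas phase goes with the shorter C4-O1 distance at the transition state.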